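`CC(C)/[CH:5]=[S+:1]/[O-:3].CC[C:2](C)=[CH2:9]>>CC[C@:2]1(C)[C@H:5](C(C)C)[S:1][O:3][CH2:9]1`

`CC(C)/[CH:5]=[S+:1]/[O-:3].COC[C:2](C)=[CH2:9]>>COC[C@:2]1(C)[C@H:5](C(C)C)[S:1][O:3][CH2:9]1`

The two reactions drawn here belong to one class: read from left to right, each is a 1,3-dipolar cycloaddition of a sulfine (a thiocarbonyl oxide) to an alkene.

The single change between the two structures stands on C2 of the alkene: the ethyl member carries an ethyl group on that atom, and the methoxymethyl member carries a methoxymethyl group, whose methylene joins C2 to an ether oxygen. The sulfine is the same in both members. Its C5 bears an isopropyl group and one hydrogen and is double-bonded to S1, which has a formal positive charge, while O3 on S1 has a formal negative charge. In each alkene, C2 also bears a methyl group and is double-bonded to C9, a methylene end. Two new bonds form in each reaction: C5-C2 and O3-C9. C5-S1 drops to a single bond, and C2-C9 drops to a single bond. The changed group therefore sits directly on a reacting atom, C2, which takes a new bond to C5. Each product is a saturated, uncharged five-membered ring running C2, C5, S1, O3, C9. In it, C5 keeps the isopropyl group and C2 holds the methyl group and the ethyl or methoxymethyl group.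

The barriers are given in electronic energy, in the gas phase; the two barriers have the same kind of zero: the separated molecules; both levels use one set of geometries, optimised at B3LYP-D3(BJ)/def2-SVP; gaps of 1.0 kcal/mol or less are left uncalled.

At B3LYP-D3(BJ)/def2-SVP the calculation gives 12.5 kcal/mol for the ethyl member and 9.4 kcal/mol for the methoxymethyl member; the methoxymethyl member's is the lower by 3.1 kcal/mol.

For the ethyl member the barrier at B3LYP-D3(BJ)/def2-TZVP is 21.6 kcal/mol, for the methoxymethyl member it is 19.8 kcal/mol; the methoxymethyl member's is the lower by 1.8 kcal/mol.

The change from B3LYP-D3(BJ)/def2-SVP to B3LYP-D3(BJ)/def2-TZVP moves the ethyl member's barrier by +9.1 kcal/mol and the methoxymethyl member's by +10.4 kcal/mol; the gap between the two, counted as the methoxymethyl member's barrier less the ethyl member's, changes from -3.1 kcal/mol to -1.8 kcal/mol, by 1.3 kcal/mol.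

For the 436 pairs counted in this class, which 356 reactions make up, barriers move by 9.1 kcal/mol in the median, gaps by 0.9 kcal/mol, each taken without its sign; in eight of ten pairs the gap moves by 1.5 kcal/mol at most; 297 of the pairs have a gap that is called at B3LYP-D3(BJ)/def2-SVP: at B3LYP-D3(BJ)/def2-TZVP the order is kept in 243 of these, turned round in none and too close to call in 54; this pair is among those counted.

Should a further pair of this class come up, the estimate of the gap at B3LYP-D3(BJ)/def2-TZVP is the gap at B3LYP-D3(BJ)/def2-SVP, to within 1.5 kcal/mol in eight cases of ten; a barrier by itself moves by 9.1 kcal/mol in the median, at least twice as far as a gap (0.9 kcal/mol); these numbers leave aside how near either level comes to the truth.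

Here the gap moves by 1.3 kcal/mol, which is within the allowance of 1.5 kcal/mol; the order of the two holds, with the methoxymethyl member the lower at B3LYP-D3(BJ)/def2-SVP as at B3LYP-D3(BJ)/def2-TZVP.

How often such an estimate holds was counted on some computed cases of the class; for further cases it may hold less often.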